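What changes in this step, and how far does its barrier depend on the kind of calculation behind it?

Read the groups off the drawing first: `CC(C)C[C:2]1=[CH:8][C@@H:3](C)[O:4][C:1](=O)[CH2:6]1>>CC(C)C[C:2](/[CH:8]=[CH:3]/C)=[CH2:6].O=[C:1]=[O:4]`. As drawn, from left to right, this step is a retro-hetero-Diels-Alder loss of carbon dioxide from a 3,6-dihydro-2-pyranone to a diene.

The reactant is a six-membered ring of five carbons and one oxygen, and it pays to go round it by label. C2 carries the isobutyl group and is joined by the ring double bond to C8, which bears one hydrogen. C8 is bonded to C3, a stereocentre that carries a methyl group and one hydrogen. C3 is bonded to the ring oxygen O4. O4 is bonded to C1, the carbonyl carbon, which holds a doubly bonded oxygen outside the ring. C1 is bonded to C6, a methylene group, and C6 is bonded to C2, which completes the ring. C6 has the carbonyl carbon on one side and the alkene carbon C2 on the other. C3 has the ring oxygen on one side and the alkene carbon C8 on the other.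

Two bonds break: C6-C1 and C3-O4. Nothing forms between atoms that were unbonded in the reactant; the four other changes lie along bonds already drawn. O4-C1 rises to a double bond, and C1 leaves as carbon dioxide, bearing two doubly bonded oxygens and nothing else. The four remaining ring carbons stay as an open diene: C6-C2 rises to a double bond, C2-C8 drops to a single bond, and C8-C3 rises to a double bond. C6 is now a methylene end, C2 keeps the isobutyl group, and C3 keeps its methyl group and one hydrogen but is no longer a stereocentre. C2 and that methyl group stand trans across C8-C3.

Gas phase, electronic energies, barriers from the reactant at its lowest located minimum; the geometries come from B3LYP-D3(BJ)/def2-SVP. This step's barrier is 34.3 kcal/mol at B3LYP-D3(BJ)/def2-SVP and 39.4 kcal/mol at ωB97M-V/def2-TZVP: it moves by +5.1 kcal/mol. Of its class 476 steps are computed alike: for them that move has a median of +5.8 kcal/mol, and eight of ten lie between +4.9 kcal/mol and +7.3 kcal/mol: this step lies inside that span. The barrier at B3LYP-D3(BJ)/def2-SVP with the class's median added came within 1.5 kcal/mol of the barrier at ωB97M-V/def2-TZVP in eight of ten or more of these steps: allow for as much on a next step of the class. For this step the sum is 40.1 kcal/mol and the barrier at ωB97M-V/def2-TZVP 39.4 kcal/mol: 0.7 kcal/mol apart, within the allowance.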